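The bonds to be made and broken can be read from the labelled atoms of the reaction: `O=c1o[c:6](-c2ccccc2)[cH:5][cH:2][cH:3]1.CC(=O)[C:7]#[CH:8]>>CC(=O)[C:7]1=[CH:8][C@@:6]2(c3ccccc3)OC(=O)[C@@H:3]1[CH:2]=[CH:5]2`. The step drawn here, read from left to right, is a Diels-Alder reaction of a 2-pyrone with an alkyne.

C3-C7 forms and C6-C8 forms, and no bond breaks outright. The pyrone ring holds a ring oxygen and a carbonyl carbon, which stands between the ring oxygen and C3. The remaining ring carbons, C3, C2, C5 and C6, make up the diene, with double bonds drawn at C3-C2 and C5-C6 and a single bond at C2-C5. C6 is joined to the ring oxygen and bears a phenyl group, while C5, C2 and C3 each bear a hydrogen. The alkyne is a short ketone: C7 carries the acetyl group, and C8 at the far end of the triple bond carries a hydrogen.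

The new bonds pair the acetyl-bearing C7 with C3, the ring carbon next to the carbonyl, and the hydrogen-bearing C8 with C6, the ring carbon that bears the phenyl group. C3-C2 drops to a single bond, C5-C6 drops to a single bond, C2-C5 rises to a double bond and C7-C8 drops to a double bond.

The product is a bicyclic lactone with C3 and C6 as its bridgeheads. Three bridges link them: C2-C5, C7-C8, and the ester unit of carbonyl carbon and ring oxygen. C3 now bears its hydrogen on a saturated carbon, C6 its phenyl group, and C7 the acetyl group on the new alkene.

Gas phase, electronic energies, barriers from the separated molecules; the geometries come from B3LYP-D3(BJ)/def2-SVP. 15.3 kcal/mol at B3LYP-D3(BJ)/def2-SVP, 18.6 kcal/mol at B3LYP-D3(BJ)/def2-TZVP: this step's barrier moves by +3.3 kcal/mol between the two. Over 77 steps of the class, computed alike, that change has a median of +3.7 kcal/mol; its middle eight tenths run from +3.1 kcal/mol to +4.6 kcal/mol: this step lies inside that span. A next step of this class computed alike: its barrier at B3LYP-D3(BJ)/def2-SVP plus the class's median, give or take 0.9 kcal/mol, is what to expect at B3LYP-D3(BJ)/def2-TZVP: it held in eight of ten or more of these steps. For this step the sum is 19.0 kcal/mol and the barrier at B3LYP-D3(BJ)/def2-TZVP 18.6 kcal/mol: 0.4 kcal/mol apart, within the allowance; with nothing added the two barriers lie 3.3 kcal/mol apart; this step is one of the 77 steps counted.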